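For the step `O=c1c2cc(F)c(N3CC(C3)(C)[N:7](C)C)cc2n(C2CC2)cc1C(O)=O.C=C[CH2:4][Br:9]>>[CH2:4](C=C)[N+:7](C1(CN(C1)c1cc2n(cc(C(=O)O)c(=O)c2cc1F)C1CC1)C)(C)C.[Br-:9]`, how large is the barrier, and how long are N7-C4 and C4-Br9 in the transition structure? As drawn, the step is a displacement of halide from an alkyl halide by a tertiary amine.

The forecaster could see the structures and the bonds that change, but it could see no number from the calculation. The forecaster reasoned that two neutral partners would give a cation and a bromide anion. It reasoned that nothing around them would stabilise the charges that separate at the saddle point. The forecaster expected that C4-Br9 would have to stretch well beyond its normal length before bromide left. It expected that N7 would have to come close to C4 to compensate those charges. Two effects should pull in opposite directions. The forecaster thought that the vinyl group next to C4 should lower the barrier and loosen the transition state somewhat. It judged bromide to be a good leaving group. It expected the two methyl groups on N7 and the substituted ring carbon beside N7 to hinder approach to C4. That hindrance should raise the barrier and should hold the forming bond slightly long. The forecaster thought that the remote ring system might give some stabilisation to the charge-separated structure. The forecaster concluded with one value for the barrier and one length for each changing bond, with N7-C4 expected to be clearly longer than the final bond and fairly advanced.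

The answer comes from the calculation. The energies and coordinates rest on the neural network potential OrbMol v2. Barriers start from the two partners' complex, as gas-phase electronic energy, if nothing else is said.

How high is the barrier? The calculation yields a barrier that comes to 31.2 kcal/mol. The blind forecast of 20.0 kcal/mol for the barrier turned out 11.2 kcal/mol too low. The path was followed from one initial conformer.

Next, how far have the two bonds changed? Wiberg bond orders and charges were taken from GFN2-xTB. The optimised saddle structure carries N7-C4 with a bond order of 0.34 at the transition state, alongside C4-Br9 with a bond order of 0.44.

Then the lengths. For the bond that breaks, the optimised structures give C4-Br9 measuring 1.96 Å at the path's reactant end and C4-Br9 measuring 2.59 Å at the saddle. The forecast of 2.50 Å for C4-Br9 ended up 0.09 Å too short. For the bond that forms, the computed geometries have N7-C4 measuring 1.54 Å at the product end and N7-C4 measuring 2.02 Å at the saddle. The guess of 2.12 Å for N7-C4 was 0.10 Å too long. The potential was trained to match ωB97M-V in def2-TZVPD.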